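The first thought on seeing the structures would be of the ring nitrogen and the azide group beside it. As drawn, the step takes the open azide to a closed bicycle: `CCc1cc(C)[n:1][c:9]([N:2]=[N+:4]=[N-:3])c1>>CCc1cc(C)[n:1]2[c:9](c1)[n:2][n:4][n:3]2`. As drawn, from left to right, this step is an azide-tetrazole ring closure.

The drawing can be read atom by atom. N1 is the ring nitrogen, flanked by C9 and by the carbon that bears the methyl group. The ethyl group stands opposite N1 on the ring. C9 carries the azide group through N2, with N4 as its central nitrogen and N3 as its terminal one. The bond N1-N3 forms and no bond breaks. The product has a ring of six atoms fused to a ring of five, and four of those five are nitrogen.

From these structures one would expect the azide to bend from linear toward the angle of the new ring as the two ends draw together. The forecaster reasoned that the main cost would lie in that bending and in losing some of the azide's delocalization before the stabilization of the new ring set in. The forecaster guessed a height for the barrier from that balance. The forecaster assumed that bond making and azide bending would proceed together. The forecaster thought that the reaction would be roughly thermoneutral. The forecaster concluded that the transition state should sit near the middle of the path. The forecaster guessed a distance for N1-N3 at that point.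

Three matters now go to the calculation: the height of the climb, the distance across the forming bond, and the position of the saddle point along the path.

The height comes first, and the energies need their convention: the level is ωB97M-V/def2-TZVP//B3LYP-D3(BJ)/def2-SVP in the gas phase, the energies are given in electronic energy with zero-point energy and a barrier is counted from the minimum at the reactant end of the path, unless something else is named. The calculation gives a barrier that comes to 18.9 kcal/mol above the minimum at the reactant end of the path, in electronic energy with zero-point energy at ωB97M-V/def2-TZVP//B3LYP-D3(BJ)/def2-SVP in the gas phase. The blind forecast of 22.0 kcal/mol for the barrier in electronic energy with zero-point energy above the minimum at the reactant end of the path at ωB97M-V/def2-TZVP//B3LYP-D3(BJ)/def2-SVP in the gas phase turned out 3.1 kcal/mol too high. For the step as a whole there is a reaction energy of -4.8 kcal/mol between the minima at the two ends of the path, in electronic energy with zero-point energy at ωB97M-V/def2-TZVP//B3LYP-D3(BJ)/def2-SVP in the gas phase. At this level the step is more downhill than the roughly thermoneutral reaction that the forecaster expected. Along the path the bonds change in one stage.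

The geometry is the next matter. In the closed ring the calculation has N1-N3 at 1.36 Å at the product end of the path. The structure at the top of the barrier shows N1-N3 at 2.01 Å at the transition state. The forecast of 2.05 Å for N1-N3 turned out 0.04 Å too long, which counts as a hit.

That leaves the position of the saddle point, and here electrons have to be counted as well as distances. Bond orders are Wiberg bond orders in the IAO basis and charges are IAO charges, at B3LYP-D3(BJ)/def2-SVP. The two nitrogens that meet are the place to begin. N1 carries a charge of -0.34 e on N1 at the reactant end of the path and a charge of -0.21 e on N1 at the transition state. N3 carries a charge of -0.14 e on N3 at the reactant end of the path and a charge of -0.08 e on N3 at the transition state. The bonds themselves come next, with an N1-N3 bond order of 0.43, a C9-N2 bond order of 1.16 and an N4-N3 bond order of 2.10. N1-N3 stands at 35% of its change in bond order. The blind forecast that the transition state would be central does not hold: the saddle point is early.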